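What does the transition state of `[F-:9].C[S@+:2](CC1CC1)[CH3:3]>>[F:9][CH3:3].C[S:2]CC1CC1` look like, and how high is the barrier on the way there?

The forecaster pictured the fluoride ion coming in at C3 from the side opposite S2. Keep that picture in mind and read the drawing with me, slowly. S2 is bonded to three carbons: C3, a second methyl carbon and the methylene end of a cyclopropylmethyl group. It carries the positive charge, and the fluoride ion carries the negative one. On the right of the arrow, C3 is bonded to F9, and S2 keeps its other two carbons and no charge. The ring of three carbons stands on both sides of the arrow. One bond forms, F9-C3, and one breaks, C3-S2.

As drawn, from left to right, this step is a bimolecular nucleophilic substitution at an onium salt by an anion. Partner A is `[F-:9]`, which bears F9, and partner B is `C[S+:2]([CH3:3])CC1CC1`, which bears S2 and C3.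

Everything in this next stretch is expectation drawn from the structures alone, and the numbers come afterwards. The forecaster argued that a strong carbon-fluorine bond would replace a weaker carbon-sulfur bond. The forecaster reasoned that the sulfur would leave easily because its departure would discharge the positive charge. Two ions of opposite charge would become two neutral molecules, so the step should run strongly downhill. From that the forecaster concluded that the transition state should be early. C3-S2 should then be only moderately stretched, and the fluorine should still stand fairly far from C3. The forecaster guessed a length for each of these two bonds on that picture. The forecaster assumed that the attraction between the ions would bring the energy down before the bonds reorganised. It reasoned that the barrier from the separated ions should be low for that reason. The forecaster judged that the surrounding medium would screen much of that attraction, and it guessed a single value for the barrier.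

Now let us go to the calculation and take one question at a time. Does anything stop along the way between the two sides of the arrow? The path has a single stage.

So there is one saddle point to look at, and we can begin with its geometry. Take the bond that breaks. The optimised geometry of the starting side has C3-S2 measuring 1.81 Å at the reactant end of the path. Next comes C3-S2 measuring 2.28 Å at the transition state. The forecast of 2.25 Å for C3-S2 is 0.03 Å shorter than the calculated value and counts as a hit.

Now take the bond that forms, and again begin from a reference point. For the new bond, the reference is F9-C3 measuring 1.41 Å at the product end of the path. The saddle point then has F9-C3 measuring 1.94 Å at the transition state. The forecast of 2.10 Å for F9-C3 is 0.16 Å longer than the calculated value.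

Lengths are one way of describing these two bonds, and there is a second way, which needs a definition. The bond orders are of Wiberg's kind, in the IAO basis and the charges are IAO charges, at B3LYP-D3(BJ)/ma-def2-SVP (with p functions on hydrogen). With that meaning, the calculation has an F9-C3 bond order of 0.34 at the transition state and a C3-S2 bond order of 0.53. F9-C3 has made 38% of its change in bond order, and C3-S2 has made 47% of its change in bond order. The two forming and breaking bonds have made 42% of their change in bond order on average, and the pair shows a synchronicity of 0.90 at the transition state. As for the position of the saddle point along the path, the blind forecast that the transition state would be early does not hold: the transition state is central.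

What happens to the charge on the way there? Go atom by atom, and compare each atom with itself. On sulfur the calculation has S2 with a charge of 0.71 e at the reactant end of the path and S2 with a charge of 0.34 e at the transition state. The attacking atom shows F9 with a charge of -0.90 e at the reactant end of the path and F9 with a charge of -0.74 e at the transition state. The carbon in the middle shows C3 with a charge of -0.50 e at the reactant end of the path and C3 with a charge of -0.22 e at the transition state. Counted by partners, partner A has given up 0.26 e of charge at the transition state, and partner B has taken up 0.26 e of charge at the transition state.

That brings us to energies, which need a convention of their own. Here the level is ωB97M-V/def2-TZVP//B3LYP-D3(BJ)/ma-def2-SVP (with p functions on hydrogen) in a conductor-like polarizable continuum model of acetonitrile, energies are told in electronic energy and a barrier is measured from the separated molecules, save where something else is named; the geometries were optimised in that medium too.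

Begin with the orbitals of the two partners. Partner A brings the HOMO of partner A at -7.1 eV at B3LYP-D3(BJ)/ma-def2-SVP (with p functions on hydrogen), and partner B brings the LUMO of partner B at -0.4 eV at B3LYP-D3(BJ)/ma-def2-SVP (with p functions on hydrogen). Which pair of orbitals stands closest? The gap from the HOMO of partner B to the LUMO of partner A at B3LYP-D3(BJ)/ma-def2-SVP (with p functions on hydrogen), 12.6 eV, is larger than the gap from the HOMO of partner A to the LUMO of partner B at B3LYP-D3(BJ)/ma-def2-SVP (with p functions on hydrogen), 6.8 eV.

Now for your second question, the height of the climb, which we approach in stages. The whole step comes with a reaction energy that comes to -18.7 kcal/mol between the separate, relaxed molecules of the two sides, in electronic energy at ωB97M-V/def2-TZVP//B3LYP-D3(BJ)/ma-def2-SVP (with p functions on hydrogen) in a conductor-like polarizable continuum model of acetonitrile.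

The climb itself can be split into what each partner pays and what the pair receives back. The 0.0 kcal/mol of electronic energy to distort partner A, the 25.9 kcal/mol of electronic energy to distort partner B and the electronic interaction energy of -11.0 kcal/mol between them add up to the barrier of 14.9 kcal/mol in electronic energy above the separated molecules at B3LYP-D3(BJ)/ma-def2-SVP (with p functions on hydrogen) in a conductor-like polarizable continuum model of acetonitrile.

The figure you asked for is a barrier that comes to 11.8 kcal/mol above the separated molecules, in electronic energy at ωB97M-V/def2-TZVP//B3LYP-D3(BJ)/ma-def2-SVP (with p functions on hydrogen) in a conductor-like polarizable continuum model of acetonitrile. The blind forecast of 12.0 kcal/mol for the barrier in electronic energy above the separated molecules at ωB97M-V/def2-TZVP//B3LYP-D3(BJ)/ma-def2-SVP (with p functions on hydrogen) in a conductor-like polarizable continuum model of acetonitrile lies 0.2 kcal/mol over the calculated value and counts as a hit.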